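`C[C:10]1=[CH:2][CH:8]=[C:7](C2CC2)[CH2:6][S:9](=O)(=O)[CH2:1]1`

A: The bonds to break are C6-S9 and C1-S9 in `C[C:10]1=[CH:2][CH:8]=[C:7](C2CC2)[CH2:6][S:9](=O)(=O)[CH2:1]1>>C[C:10](/[CH:2]=[CH:8]\[C:7](C1CC1)=[CH2:6])=[CH2:1].O=[S:9]=O`. The ring of the reactant has seven atoms, with a methyl group on C10 and a cyclopropyl group on C7.

B: And in the carbon chain?

A: C6-C7 rises to a double bond, C10-C1 rises to a double bond and C8-C2 rises to a double bond. C7-C8 drops to a single bond, and C2-C10 drops to a single bond. S9 leaves with both its oxygens as sulfur dioxide. The step drawn here, read from left to right, is a cheletropic loss of sulfur dioxide from a 2,7-dihydrothiepine 1,1-dioxide to a hexa-1,3,5-triene whose middle double bond is cis along the chain.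

B: How high is the saddle point of that step, and how many numbers can answer that question?

A: One convention comes first: read every energy as electronic energy at ωB97M-V/def2-TZVP on geometries from B3LYP-D3(BJ)/def2-SVP in the gas phase unless the sentence names something else, and every barrier as measured from the reactant at its lowest located minimum. The calculation finds a 39.1 kcal/mol barrier above the reactant at its lowest located minimum, in electronic energy at ωB97M-V/def2-TZVP//B3LYP-D3(BJ)/def2-SVP in the gas phase.

B: What does zero-point energy do to it?

A: That correction brings a 36.3 kcal/mol barrier above the reactant at its lowest located minimum, in electronic energy with zero-point energy at ωB97M-V/def2-TZVP//B3LYP-D3(BJ)/def2-SVP in the gas phase. Enthalpy gives a 37.0 kcal/mol barrier above the reactant at its lowest located minimum, in enthalpy at ωB97M-V/def2-TZVP//B3LYP-D3(BJ)/def2-SVP in the gas phase.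

B: And the free energy of activation?

A: It is the difference between the transition state and the reactant that rate theory converts into a rate constant. For this step the harmonic treatment gives a 34.6 kcal/mol barrier above the reactant at its lowest located minimum, in free energy (harmonic, 1 atm) at ωB97M-V/def2-TZVP//B3LYP-D3(BJ)/def2-SVP in the gas phase.

B: How does the treatment of low modes enter?

A: Grimme's treatment gives a 35.2 kcal/mol barrier above the reactant at its lowest located minimum, in free energy (low modes after Grimme, 1 atm) at ωB97M-V/def2-TZVP//B3LYP-D3(BJ)/def2-SVP in the gas phase.

B: And the standard state?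

A: The harmonic treatment at the other standard state comes to a 34.6 kcal/mol barrier above the reactant at its lowest located minimum, in free energy (harmonic, 1 M) at ωB97M-V/def2-TZVP//B3LYP-D3(BJ)/def2-SVP in the gas phase. With Grimme's low modes, that state gives a 35.2 kcal/mol barrier above the reactant at its lowest located minimum, in free energy (low modes after Grimme, 1 M) at ωB97M-V/def2-TZVP//B3LYP-D3(BJ)/def2-SVP in the gas phase.

B: What are those corrections worth on the level of the geometries?

A: Going from electronic energy to free energy (harmonic, 1 atm) at B3LYP-D3(BJ)/def2-SVP in the gas phase lowers the barrier, counted from the reactant at its lowest located minimum, by 4.5 kcal/mol. Also, going from electronic energy to free energy (low modes after Grimme, 1 atm) at B3LYP-D3(BJ)/def2-SVP in the gas phase lowers the barrier, counted from the reactant at its lowest located minimum, by 3.9 kcal/mol.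

B: Now keep the geometries and change the level. What does each give?

A: With the saddle point and the minima on both sides kept as optimised at B3LYP-D3(BJ)/def2-SVP, the barrier in electronic energy above the reactant at its lowest located minimum in the gas phase comes to 22.8 kcal/mol at B3LYP-D3(BJ)/def2-SVP, 26.9 kcal/mol at B3LYP-D3(BJ)/def2-TZVP, 32.6 kcal/mol at M06-2X/6-311+G(d,p), 37.6 kcal/mol at ωB97X-D/def2-TZVP and 39.1 kcal/mol at ωB97M-V/def2-TZVP.

B: Counted against the geometries' own level?

A: Going from B3LYP-D3(BJ)/def2-SVP to B3LYP-D3(BJ)/def2-TZVP//B3LYP-D3(BJ)/def2-SVP, in electronic energy in the gas phase, raises the barrier, counted from the reactant at its lowest located minimum, by 4.1 kcal/mol. Next, going from B3LYP-D3(BJ)/def2-SVP to M06-2X/6-311+G(d,p)//B3LYP-D3(BJ)/def2-SVP, in electronic energy in the gas phase, raises the barrier, counted from the reactant at its lowest located minimum, by 9.8 kcal/mol. Then, going from B3LYP-D3(BJ)/def2-SVP to ωB97X-D/def2-TZVP//B3LYP-D3(BJ)/def2-SVP, in electronic energy in the gas phase, raises the barrier, counted from the reactant at its lowest located minimum, by 14.8 kcal/mol.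

B: Where does the step lead?

A: The step has a 25.4 kcal/mol reaction energy between the minima at the two ends of the path, in electronic energy at ωB97M-V/def2-TZVP//B3LYP-D3(BJ)/def2-SVP in the gas phase. The calculation also finds a 14.7 kcal/mol reaction energy between the minima at the two ends of the path, in electronic energy at B3LYP-D3(BJ)/def2-SVP in the gas phase.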